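Bonds to make and break in `CC(C)/[CH:8]=[S+:5]/[O-:7].C/[CH:1]=[CH:6]\c1ccoc1>>CC(C)[C@@H:8]1[S:5][O:7][C@@H:6](c2ccoc2)[C@H:1]1C`: C8-C1 and O7-C6 form, and these are the two new bonds. C8-S5 drops to a single bond, and C1-C6 drops to a single bond. Nothing on the drawn structures breaks outright. S5-O7 is drawn as a single bond on both sides of the arrow.

Left-hand molecule: a three-atom chain of C8, S5 and O7. C8 holds the isopropyl group and one hydrogen and is double-bonded to S5. The isopropyl group and O7 are drawn trans across that double bond. Right-hand molecule: an alkene, C1 and C6, drawn cis. C1 holds the methyl group. C6 holds a furan ring, attached through a ring carbon that is not next to the ring oxygen.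

Which end goes where? The chain's ends are C8 and O7, and the alkene's ends are C1 and C6. The drawing pairs C8 with C1 and O7 with C6, so the oxygen lands on the carbon with the furan ring, and the carbon with the isopropyl group ends up bonded to the carbon with the methyl group. Going round the product: C8, S5, O7, C6, C1, back to C8, a ring of five atoms with sulfur and oxygen adjacent. C8, C6 and C1 are stereocentres in the product, each with one hydrogen and each drawn with a defined configuration. The furan ring is the same on both sides of the arrow. All of this happens in one step. At the saddle point the reacting atoms form a ring of five atoms, exo in shape.

No structure was relaxed in a solvent: each number there rests on single points at the gas-phase geometries and is set against the gas phase; energies are electronic, at B3LYP-D3(BJ)/def2-SVP, the barrier counted from the complex of the two partners; 0.5 kcal/mol or less counts as about the same. The calculation gives this step a barrier of 17.4 kcal/mol in the gas phase. For acetonitrile, the conductor-like model lowers the barrier by 0.9 kcal/mol; SMD lowers it by 0.9 kcal/mol. For toluene, the conductor-like model lowers the barrier by 0.5 kcal/mol; SMD leaves it unchanged to the tenth of a kcal/mol: both count as about the same as in the gas phase. In the conductor-like model the barrier comes out about the same in acetonitrile and in toluene: 0.4 kcal/mol apart. As drawn, S5 bears a formal plus charge and O7 a formal minus charge on the left of the arrow, and neither bears a formal charge in the product. The charges are IAO charges. The labelled atoms are C8, S5 and O7 of the three-atom chain and C1 and C6 of the alkene; at them C8-C1 and O7-C6 form, and C8-S5 and C1-C6 drop to single bonds. Signs aside, the labelled atoms bear 0.48 e less charge at the transition state than at the reactant end of the path. Of every 100 steps computed alike whose labelled atoms bear over 0.10 e less charge, signs aside, at the transition state, acetonitrile in the conductor-like model lowers the barrier in 31, leaves it about the same in 35 and raises it in 34: this step is one of the 31 with the lower barrier; in SMD acetonitrile lowers this step's barrier. With the geometries unchanged, a better level, ωB97M-V/def2-TZVP, gives this step a gas-phase barrier of 25.5 kcal/mol.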